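How high is the endo barrier for this ring closure, and how high the exo one?

I start from the drawing: `C/[CH:7]=[CH:5]/[CH:4]=[CH:1]/C.COC(=O)OC[CH:6]=[O:9]>>COC(=O)OC[C@@H:6]1[C@H:7](C)[CH:5]=[CH:4][C@H:1](C)[O:9]1`. The diene is `C/[CH:7]=[CH:5]/[CH:4]=[CH:1]/C`, with a methyl group on each end carbon, C7 and C1. Its partner is the aldehyde `COC(=O)OC[CH:6]=[O:9]`. C6 is the carbonyl carbon and O9 the carbonyl oxygen. A methylene next to C6 links the methyl carbonate group.

I count the bonds. C7-C6 forms. C1-O9 forms. These two bonds tie the ends of the diene to the two atoms of the carbonyl. The ring of the product then reads O9, C1, C4, C5, C7, C6: six atoms. C5-C4 rises to a double bond. C7-C5 drops to a single bond. C4-C1 drops to a single bond. C6-O9 drops to a single bond.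

Both paths make the same bonds. The fork lies in the name. One path goes endo and ends at `COC(=O)OC[C@H:6]1[O:9][C@@H:1](C)[CH:4]=[CH:5][C@H:7]1C`. The other goes exo and ends at `COC(=O)OC[C@H:6]1[O:9][C@H:1](C)[CH:4]=[CH:5][C@@H:7]1C`. I compare the two drawings. They differ in configuration at C1 and C7.

I fix my yardstick for bond change now: the bond orders are of Wiberg's kind, in the IAO basis, at B3LYP-D3(BJ)/def2-SVP. Three things are open for me. Where does each saddle point stand along its path? How high does each path go from the common start? How evenly do the new bonds grow?

I go to the transition states. On each path the reacting atoms form a ring of six atoms. Where do they stand? The transition state is central in both paths.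

Now the heights. I need a convention for energies: unless the sentence names something else, read every energy as electronic energy at ωB97M-V/def2-TZVP on geometries from B3LYP-D3(BJ)/def2-SVP in the gas phase and every barrier as measured from the separated molecules. I put the two barriers side by side. From the endo path to the exo path the barrier in electronic energy above the separated molecules at ωB97M-V/def2-TZVP//B3LYP-D3(BJ)/def2-SVP in the gas phase goes up by 1.4 kcal/mol, from 20.5 kcal/mol to 21.9 kcal/mol. Which path does that put in front? The endo path is favoured over the exo path, of the paths computed.

Next I ask what sets the two transition states apart. I begin with the progress of the new bonds. The two paths are about the same in the mean share of their change in bond order that the two forming bonds have made, the share of its change in bond order that C7-C6 has made and the share of its change in bond order that C1-O9 has made, all at the transition state. The remaining measure is the evenness of the two new bonds. The synchronicity at the endo transition state, 0.79, is smaller than that at the exo transition state, 0.85.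

I stay on the endo path for one question. Of C7-C6 and C1-O9, which has come further at the transition state? C7-C6 is further along than C1-O9 at the endo transition state.

Then I turn to the two products. How do the reaction energies stand beside each other? The reaction energy in electronic energy between the separate, relaxed molecules of the two sides at ωB97M-V/def2-TZVP//B3LYP-D3(BJ)/def2-SVP in the gas phase on the endo path, -29.2 kcal/mol, and that on the exo path, -28.5 kcal/mol, are about the same.

Last, I look at the barriers at the level of the geometries. The barrier in electronic energy above the separated molecules at B3LYP-D3(BJ)/def2-SVP in the gas phase on the endo path, 14.3 kcal/mol, and that on the exo path, 15.3 kcal/mol, are about the same.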